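`O=c1o[cH:1][cH:8][cH:6][cH:4]1.C/[CH:9]=[CH:5]/C>>C[C@@H:9]1[C@H:4]2C(=O)O[C@H:1]([CH:8]=[CH:6]2)[C@H:5]1C`

`O=c1o[cH:1][cH:8][cH:6][cH:4]1.C/[CH:5]=[CH:9]/C=O>>C[C@H:5]1[C@H:1]2OC(=O)[C@H:4]([CH:6]=[CH:8]2)[C@@H:9]1C=O`

The two reactions shown share their class: either one, taken from left to right as drawn, is a Diels-Alder reaction of a 2-pyrone with an alkene.

One change between the two: the group on C9 is a methyl group in the methyl member and a formyl group in the formyl member. Left-hand side of both members: the pyrone, whose ring runs through C1, C8, C6 and C4 and is closed by the ester group, plus a separate alkene with its double bond between C9 and C5. Right-hand side of both members: one bicyclic molecule, a six-membered carbon ring spanned by the ester group. Same bond changes in both: C4-C9 forms and C1-C5 forms. No bond breaks outright. C9-C5 drops to a single bond, C4-C6 drops to a single bond, C8-C1 drops to a single bond, and C6-C8 rises to a double bond. Where the changed group sits: on the left, directly on C9, an alkene carbon. On the right, on C9 again, now a ring carbon bonded to C4 and C5. So on both sides it stands on an atom whose bonds change.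

Lower means more negative or less positive, and a lower member is named only where the two differ by more than 1.0 kcal/mol; a reaction energy is, for both members, the difference between the separate, relaxed molecules of the two sides, left-hand side subtracted from right-hand side; the four numbers rest on the structures optimised in the gas phase; the level B3LYP-D3(BJ)/def2-SVP and electronic energy are common to the four reaction energies.

In the gas phase the methyl member shows a reaction energy of -25.1 kcal/mol, the formyl member one of -21.2 kcal/mol, so that the methyl member lies 3.9 kcal/mol lower.

The reaction energies in a conductor-like polarizable continuum model of acetonitrile are -24.6 kcal/mol (the methyl member) and -19.4 kcal/mol (the formyl member); the methyl member's reaction energy is the lower of the two, by 5.2 kcal/mol.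

On paper, the formyl member's reaction forwards and the methyl member's backwards add up to an exchange, whose energy is the formyl member's reaction energy less the methyl member's.

The step from the gas phase to the conductor-like model of acetonitrile changes the reaction energy of the methyl member by +0.5 kcal/mol and that of the formyl member by +1.8 kcal/mol; that takes the difference from +3.9 kcal/mol to +5.2 kcal/mol: a change of 1.3 kcal/mol.

For 178 pairs from 125 reactions of the class, 0.4 kcal/mol is the median size of a difference's change, 1.0 kcal/mol that of a reaction energy's shift; in eight pairs out of ten the change is 0.8 kcal/mol or less; of 124 pairs with a lower member in the gas phase, that member is still the lower in the conductor-like model of acetonitrile in 115, the other one in none, and the call is too close in 9; this pair was itself counted.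

In the case of one more pair from this class, estimate the difference in the conductor-like model of acetonitrile by the one in the gas phase; eight times out of ten the two lie within 0.8 kcal/mol; the ranking is kept in 115 of 124 ranked pairs; one reaction energy alone shifts by 1.0 kcal/mol in the median, at least double the 0.4 kcal/mol of a difference; the accuracy of the continuum model is not what these counts test.

This pair: a change of 1.3 kcal/mol in the difference, outside the 0.8 kcal/mol that covers eight pairs in ten; the ranking is the same both times: the methyl member lies lower in the gas phase and in the conductor-like model of acetonitrile.

How often such an estimate holds was counted on some computed cases of the class; for further cases it may hold less often.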